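Look at the groups on the reacting atoms as you read this reaction: `C[C:8]#[N+:10][N-:5][C:2](c1ccc(Cl)cc1)=[C:6](C)[CH3:9]>>C/[CH:8]=[N:10]/[N:5]=[C:2](/c1ccc(Cl)cc1)[C:6](C)=[CH2:9]`. C8 carries a methyl group and is triple-bonded to N10. C9 is a methyl carbon, one of two methyl groups on C6, and C6 is double-bonded to C2, which bears the para-chlorophenyl group and N5.

The step drawn here, read from left to right, is a [1,6] shift of hydrogen from a methyl group, cis to the dipole on the far carbon of the vinyl group, to the nitrile carbon of an N-vinyl nitrile imine, giving an azine.

This shift is one of two rival steps of this nitrile imine, and this calculation does not show it to beat the other, ring closure to a 4H-pyrazole.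

What is the molecule on the left? It is a nitrile imine, neutral overall, with a chain that runs from C8 through N10 and N5 to C2, a formal positive charge on N10 and a formal negative charge on N5. And on the right? You have an azine: C8 is double-bonded to N10, N5 is double-bonded to C2, and neither nitrogen carries a formal charge.

Which bonds are new on the product side, and which are gone? The H9-C8 bond forms and the H9-C9 bond breaks: H9 passes from C9 to C8. What happens to the bonds between those two carbons? C9-C6 rises to a double bond, C6-C2 drops to a single bond, C2-N5 rises to a double bond, and N10-C8 drops to a double bond.

What do you see at the reacting carbons? C9 has three hydrogens on the left and two on the right, where it is the methylene end of a carbon-carbon double bond. C8 has no hydrogen on the left and one on the right, where it bears the former H9 and its methyl group.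

Electronic energies in the gas phase are used throughout; reaction energies are differences between the reactant and the product, each at its lowest located minimum; one set of geometries, optimised at B3LYP-D3(BJ)/def2-SVP, serves both levels.

This step's reaction energy reads -23.9 kcal/mol at M06-2X/def2-TZVP and -27.3 kcal/mol at ωB97M-V/def2-TZVP: a shift of -3.4 kcal/mol.

For this class (99 counted steps), the median shift is -3.7 kcal/mol, with eight of ten between -5.1 kcal/mol and -2.9 kcal/mol; this step, one of those counted, lies inside that span.

On a further step of the class, take 3.7 kcal/mol off the value at M06-2X/def2-TZVP, and the result estimates that step's reaction energy at ωB97M-V/def2-TZVP; 1.4 kcal/mol is the margin (how far that span reaches from its median); the margin is on the shift between the two levels alone, not on how accurate either level is.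

Worked on this step, -23.9 kcal/mol less 3.7 kcal/mol makes -27.6 kcal/mol; the value computed at ωB97M-V/def2-TZVP is -27.3 kcal/mol; the difference, 0.3 kcal/mol, is inside the margin; if the 3.7 kcal/mol is left out, the gap comes to 3.4 kcal/mol.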